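`CCc1ccc([C:9]2=[CH:6][C:1](=[O:7])[C:3](=[O:2])[O:5]2)cc1>>CCc1ccc([C:9]([CH:6]=[C:1]=[O:7])=[O:5])cc1.[C-:3]#[O+:2]`

`O=Cc1ccc([C:9]2=[CH:6][C:1](=[O:7])[C:3](=[O:2])[O:5]2)cc1>>O=Cc1ccc([C:9]([CH:6]=[C:1]=[O:7])=[O:5])cc1.[C-:3]#[O+:2]`

One class holds both reactions shown: taken from left to right as drawn, either one is a loss of carbon monoxide from a furan-2,3-dione to an alpha-oxoketene.

The single change between the two structures is one group on the benzene ring: the ethyl member carries an ethyl group there, and the formyl member carries a formyl group in that same position. On the left-hand side of each reaction stands one molecule, a five-membered ring with two neighbouring carbonyl groups and a benzene ring attached to it. The atoms of the five-membered ring, in sequence, are O5, C9, C6, C1 and C3; C9 holds the benzene ring, C1 holds O7 and C3 holds O2. On the right-hand side of each reaction stand two molecules: carbon monoxide, made of C3 and O2, and an open chain in which the benzene ring holds a ketone at C9, joined through C6 to a ketene end at C1.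

In both members O5-C3 breaks and C3-C1 breaks. No pair of atoms is newly joined. The right-hand side has new multiple bonds between atoms already joined: O5-C9 rises to a double bond, C1-C6 rises to a double bond and C3-O2 rises to a triple bond, while C6-C9 drops to a single bond.

The changed group stands neither on an atom whose bonds change nor next to one. On both sides it is at the ring position opposite the ring carbon bonded to C9, with the benzene ring between it and C9.

The structures of reactants and products were optimised once, in the gas phase, and both media use them; either member's reaction energy is a difference between the separate, relaxed molecules of the two sides: right-hand side less left-hand side; lower means further towards the negative; at 1.0 kcal/mol or less apart, two reaction energies are too close to call; what is compared throughout is the electronic reaction energy at B3LYP-D3(BJ)/def2-SVP.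

In the gas phase the ethyl member shows a reaction energy of 22.9 kcal/mol, the formyl member one of 21.8 kcal/mol; the difference comes to 1.1 kcal/mol, and the lower value belongs to the formyl member.

The reaction energies in a conductor-like polarizable continuum model of toluene are 23.8 kcal/mol (the ethyl member) and 22.7 kcal/mol (the formyl member): a difference of 1.1 kcal/mol, and the formyl member lies lower.

Subtracting the ethyl member's reaction energy from the formyl member's gives the energy of a formal exchange: the formyl member's reaction forwards, the ethyl member's backwards.

The step from the gas phase to the conductor-like model of toluene changes the reaction energy of the ethyl member by +0.9 kcal/mol and that of the formyl member by +0.9 kcal/mol: the difference stays at -1.1 kcal/mol, the same to the tenth.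

For 341 pairs from 235 reactions of the class, the median sizes are 0.9 kcal/mol for the shift of a reaction energy and 0.2 kcal/mol for the change of a difference; in eight pairs out of ten the change stays at 0.5 kcal/mol or less; 196 pairs can be ranked in the gas phase, and in the conductor-like model of toluene the ranking is unchanged in 190, reversed in none and lost, as too close, in 6; this pair is part of that count.

If a further pair from the class is to be judged, take the difference in the conductor-like model of toluene to be its value in the gas phase: within 0.5 kcal/mol of that value eight times out of ten; in 190 of the 196 ranked pairs the lower member stays the same; single reaction energies are shifted at least twice as much, 0.9 kcal/mol against 0.2 kcal/mol in the median; the accuracy of the continuum model is not what these counts test.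

The rule holds exactly here: the difference is the same to the tenth at both settings; the formyl member stays the lower member, in the gas phase and in the conductor-like model of toluene.

How often such an estimate holds was counted on some computed cases of the class; for further cases it may hold less often.

On the same geometries the more reliable ωB97M-V/def2-TZVP gives gas-phase reaction energies of +14.8 kcal/mol for the ethyl member and +13.7 kcal/mol for the formyl member.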